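`N/[N:2]=[C:7](\N)C[C:3](=O)[OH:9]`

Notes to self, starting from the bookkeeping of bonds. C3-C7 forms, O9-N2 forms, and C3-O9 breaks. C7-N2, drawn double in the reactant, drops to a single bond. That is the whole step, `N/[N:2]=[C:7](\N)C[C:3](=O)[OH:9]>>N[N:2]([OH:9])[C:7]1(N)C[C:3]1=O`.

Reading the reactant `N/[N:2]=[C:7](\N)C[C:3](=O)[OH:9]`: C3 is the carboxylic acid carbon, carrying the carbonyl oxygen and the hydroxyl O9. One methylene group links C3 to C7. C7 also bears an amino group and is double-bonded to N2, which carries a further amino group. In the product `N[N:2]([OH:9])[C:7]1(N)C[C:3]1=O` the hydroxyl group sits on N2. C3, C7 and the methylene carbon make a three-membered ring, with C3 keeping its carbonyl oxygen. So the hydroxyl group moves from carbon to nitrogen in the same step in which the small ring closes.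

At the saddle point the reacting atoms C3, C7, N2 and O9 form a ring of four atoms.

Questions to keep open while reading on. How high is the climb to that saddle point? How much does the number move when the level changes while the geometries stay the same? Where does the product end of the path lie?

Convention for the energies: what follows is electronic energy at B3LYP-D3(BJ)/def2-SVP in the gas phase wherever nothing else is named, with each barrier counted from the minimum at the reactant end of the path.

For the climb, the calculation gives a barrier in electronic energy above the minimum at the reactant end of the path at B3LYP-D3(BJ)/def2-SVP in the gas phase that comes to 116.4 kcal/mol. For the product end it gives a reaction energy of 94.1 kcal/mol in electronic energy between the minima at the two ends of the path at B3LYP-D3(BJ)/def2-SVP in the gas phase.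

Now the single points, one level at a time. The next calculation gives a barrier in electronic energy above the minimum at the reactant end of the path at M06-2X/def2-TZVP//B3LYP-D3(BJ)/def2-SVP in the gas phase that comes to 122.7 kcal/mol. As a shift, set against B3LYP-D3(BJ)/def2-SVP, M06-2X/def2-TZVP//B3LYP-D3(BJ)/def2-SVP raises the barrier, counted from the minimum at the reactant end of the path, by 6.3 kcal/mol, both in electronic energy in the gas phase. The two ends of the path are separated here by a reaction energy of 91.0 kcal/mol in electronic energy between the minima at the two ends of the path at M06-2X/def2-TZVP//B3LYP-D3(BJ)/def2-SVP in the gas phase.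

The remaining level gives a barrier in electronic energy above the minimum at the reactant end of the path at ωB97M-V/def2-TZVP//B3LYP-D3(BJ)/def2-SVP in the gas phase that comes to 119.4 kcal/mol. As a shift, set against B3LYP-D3(BJ)/def2-SVP, ωB97M-V/def2-TZVP//B3LYP-D3(BJ)/def2-SVP raises the barrier, counted from the minimum at the reactant end of the path, by 3.0 kcal/mol, both in electronic energy in the gas phase. For the two ends of the path the calculation gives a reaction energy of 90.8 kcal/mol in electronic energy between the minima at the two ends of the path at ωB97M-V/def2-TZVP//B3LYP-D3(BJ)/def2-SVP in the gas phase.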